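`CC(=O)[C:2](C)=[N+:3]=[N-:9].COC(=O)C[C:8]#[CH:4]`

I start with what is drawn. C2 carries a methyl group and an acetyl group, and it is bonded to N3. N9 is the terminal nitrogen. On the other molecule, C4 is the terminal alkyne carbon with its hydrogen. C8 carries a methylene group, and that leads on to the ester group. The reaction is `CC(=O)[C:2](C)=[N+:3]=[N-:9].COC(=O)C[C:8]#[CH:4]>>COC(=O)C[C:8]1=[CH:4][N:9]=[N:3][C@:2]1(C)C(C)=O`. The step drawn here, read from left to right, is a 1,3-dipolar cycloaddition of a diazo compound to an alkyne. Two bonds must form, C2-C8 and N9-C4. C2-N3 drops to a single bond, and C4-C8 drops from a triple to a double bond. The reacting atoms close a ring of five atoms.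

How high should the barrier be? The forecaster reasoned that the acetyl group would make the dipole a poorer partner. The forecaster thought the methylene spacer would insulate the ester group from the triple bond. It reasoned that attachment of C2 to the internal carbon C8 would add a further cost. The forecaster expected a barrier above that of a simple diazoalkane. The forecaster reasoned that trading two pi bonds for two new sigma bonds would make the step strongly exothermic. It expected the saturation of C2 and the lost conjugation of the acetyl group to cost something.

Now I need numbers. Unless something else is named, an energy here is an electronic energy at ωB97M-V/def2-TZVP on geometries from B3LYP-D3(BJ)/def2-SVP in the gas phase and a barrier is counted from the separated molecules. The calculation gives a barrier that comes to 14.5 kcal/mol in electronic energy above the separated molecules at ωB97M-V/def2-TZVP//B3LYP-D3(BJ)/def2-SVP in the gas phase. The blind forecast of 23.0 kcal/mol for the barrier in electronic energy above the separated molecules at ωB97M-V/def2-TZVP//B3LYP-D3(BJ)/def2-SVP in the gas phase was 8.5 kcal/mol too high.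

I take that as my starting point and go through the kinds of energy. With zero-point energy I get a barrier that comes to 15.8 kcal/mol in electronic energy with zero-point energy above the separated molecules at ωB97M-V/def2-TZVP//B3LYP-D3(BJ)/def2-SVP in the gas phase. Enthalpy gives a barrier that comes to 15.1 kcal/mol in enthalpy above the separated molecules at ωB97M-V/def2-TZVP//B3LYP-D3(BJ)/def2-SVP in the gas phase.

The free energy of activation is the free-energy gap between the saddle point and the separated molecules, at a stated temperature and standard state. The harmonic treatment brings a barrier that comes to 30.0 kcal/mol in free energy (harmonic, 1 atm) above the separated molecules at ωB97M-V/def2-TZVP//B3LYP-D3(BJ)/def2-SVP in the gas phase. The treatment of low modes after Grimme brings a barrier that comes to 30.2 kcal/mol in free energy (low modes after Grimme, 1 atm) above the separated molecules at ωB97M-V/def2-TZVP//B3LYP-D3(BJ)/def2-SVP in the gas phase. Now I change the standard state. The harmonic treatment then has a barrier that comes to 28.1 kcal/mol in free energy (harmonic, 1 M) above the separated molecules at ωB97M-V/def2-TZVP//B3LYP-D3(BJ)/def2-SVP in the gas phase. The Grimme treatment then has a barrier that comes to 28.3 kcal/mol in free energy (low modes after Grimme, 1 M) above the separated molecules at ωB97M-V/def2-TZVP//B3LYP-D3(BJ)/def2-SVP in the gas phase.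

Next I turn to the level of theory. Keeping the structures of the saddle point and of the minima on both sides as B3LYP-D3(BJ)/def2-SVP gave them, the barrier in electronic energy above the separated molecules in the gas phase is 9.9 kcal/mol at B3LYP-D3(BJ)/def2-SVP, 19.7 kcal/mol at B3LYP/6-31G(d), 9.9 kcal/mol at PBE0-D3(BJ)/def2-SVP, 13.5 kcal/mol at ωB97X-D/def2-SVP and 14.5 kcal/mol at ωB97M-V/def2-TZVP. I set each level against the one that made the geometries. Going from B3LYP-D3(BJ)/def2-SVP to B3LYP/6-31G(d)//B3LYP-D3(BJ)/def2-SVP, in electronic energy in the gas phase, raises the barrier, counted from the separated molecules, by 9.8 kcal/mol. Going from B3LYP-D3(BJ)/def2-SVP to PBE0-D3(BJ)/def2-SVP//B3LYP-D3(BJ)/def2-SVP, in electronic energy in the gas phase, moves the barrier, counted from the separated molecules, by 0.0 kcal/mol: the two values count as about the same. Going from B3LYP-D3(BJ)/def2-SVP to ωB97X-D/def2-SVP//B3LYP-D3(BJ)/def2-SVP, in electronic energy in the gas phase, raises the barrier, counted from the separated molecules, by 3.6 kcal/mol.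

One last change remains, the surroundings. At B3LYP-D3(BJ)/def2-SVP, in electronic energy, a conductor-like polarizable continuum model of toluene in place of the gas phase raises the barrier, counted from the separated molecules, by 2.4 kcal/mol. At B3LYP-D3(BJ)/def2-SVP, in electronic energy, the SMD (solvation model based on density) continuum model of toluene in place of the gas phase raises the barrier, counted from the separated molecules, by 2.5 kcal/mol. A second pair comes next. At B3LYP-D3(BJ)/def2-SVP, in electronic energy, a conductor-like polarizable continuum model of acetonitrile in place of the gas phase raises the barrier, counted from the separated molecules, by 4.4 kcal/mol. At B3LYP-D3(BJ)/def2-SVP, in electronic energy, the SMD (solvation model based on density) continuum model of acetonitrile in place of the gas phase raises the barrier, counted from the separated molecules, by 4.0 kcal/mol.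

That leaves where the step leads. The path has a reaction energy that comes to -43.7 kcal/mol in electronic energy between the minima at the two ends of the path at ωB97M-V/def2-TZVP//B3LYP-D3(BJ)/def2-SVP in the gas phase. It also has a reaction energy that comes to -38.6 kcal/mol in electronic energy between the minima at the two ends of the path at B3LYP-D3(BJ)/def2-SVP in the gas phase. The step has a reaction energy that comes to -52.7 kcal/mol in electronic energy between the separate, relaxed molecules of the two sides at ωB97M-V/def2-TZVP//B3LYP-D3(BJ)/def2-SVP in the gas phase. The blind forecast of -38.0 kcal/mol for the reaction energy in electronic energy between the separate, relaxed molecules of the two sides at ωB97M-V/def2-TZVP//B3LYP-D3(BJ)/def2-SVP in the gas phase was 14.7 kcal/mol too high.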